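Student: When someone quotes the barrier of this cycloaddition, which number do they mean?

Tutor: Let us begin with the structures. The nitrile oxide `C[Si](C)(C)[C:5]#[N+:9][O-:1]` carries a trimethylsilyl group on C5, and C5 is joined through N9 to O1, which bears the formal negative charge. Its partner `C[C:6]1=[CH:7]C1` is a ring of three carbons whose double bond lies between C6, which bears a methyl group, and C7, which bears a hydrogen. In the product `C[C@:6]12C[C@H:7]1[O:1][N:9]=[C:5]2[Si](C)(C)C` the bond C5-C6 forms and the bond O1-C7 forms. C6-C7 drops to a single bond, and C5-N9 drops from a triple to a double bond. The reacting atoms make a ring of five atoms at the transition state, and the small ring stays attached to the new one.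

From the structures alone, the forecaster reasoned that the double bond inside the small ring should be an unusually eager partner, so that the barrier would be low. It reasoned that the silyl group should damp the dipole somewhat, and that joining the silicon-bearing carbon to the methyl-bearing carbon would cost something extra. The forecaster expected a great release of energy, because two sigma bonds would replace pi bonds while the small ring would relax in part.

Now the convention: energies are given in electronic energy at ωB97M-V/def2-TZVP//B3LYP-D3(BJ)/def2-SVP in the gas phase, unless something else is named, and a barrier is counted from the separated molecules. For the approach of the two free molecules the calculation gives a barrier of 17.1 kcal/mol in electronic energy above the separated molecules at ωB97M-V/def2-TZVP//B3LYP-D3(BJ)/def2-SVP in the gas phase. On the height of this climb, the blind forecast of 8.5 kcal/mol for the barrier in electronic energy above the separated molecules at ωB97M-V/def2-TZVP//B3LYP-D3(BJ)/def2-SVP in the gas phase lies 8.6 kcal/mol under the calculated value. The products lie at a reaction energy in electronic energy between the separate, relaxed molecules of the two sides at ωB97M-V/def2-TZVP//B3LYP-D3(BJ)/def2-SVP in the gas phase that comes to -57.3 kcal/mol. The blind forecast of -57.0 kcal/mol for the reaction energy in electronic energy between the separate, relaxed molecules of the two sides at ωB97M-V/def2-TZVP//B3LYP-D3(BJ)/def2-SVP in the gas phase lies 0.3 kcal/mol over the calculated value and counts as a hit.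

The starting point of the count is the next thing to vary. The two partners can settle into a complex on the way to the saddle point, and from there the same saddle point shows a barrier of 20.5 kcal/mol in electronic energy above the complex of the two partners at ωB97M-V/def2-TZVP//B3LYP-D3(BJ)/def2-SVP in the gas phase. At the level of the geometries, counted from the complex of the two partners the barrier in electronic energy at B3LYP-D3(BJ)/def2-SVP in the gas phase is 5.1 kcal/mol higher than counted from the separated molecules. The depth of the complex is no sharp number here: in a double-zeta basis close partners borrow each other's basis functions, and that lowers both the complex and the transition state by a few kcal/mol against the separated molecules.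

Then there is the level of theory, applied to unchanged geometries. Side by side, keeping the structures of the saddle point and of the minima on both sides as B3LYP-D3(BJ)/def2-SVP gave them, the barrier in electronic energy above the separated molecules in the gas phase is 12.5 kcal/mol at B3LYP-D3(BJ)/def2-SVP, 16.3 kcal/mol at M06-2X/6-31G(d), 15.3 kcal/mol at PBE0-D3(BJ)/def2-TZVP, 16.1 kcal/mol at ωB97X-D/def2-SVP and 17.1 kcal/mol at ωB97M-V/def2-TZVP. Taking the shifts one at a time, in electronic energy in the gas phase, the change from B3LYP-D3(BJ)/def2-SVP to PBE0-D3(BJ)/def2-TZVP//B3LYP-D3(BJ)/def2-SVP raises the barrier, counted from the separated molecules, by 2.7 kcal/mol. Next, in electronic energy in the gas phase, the change from B3LYP-D3(BJ)/def2-SVP to ωB97X-D/def2-SVP//B3LYP-D3(BJ)/def2-SVP raises the barrier, counted from the separated molecules, by 3.6 kcal/mol. Finally, in electronic energy in the gas phase, the change from B3LYP-D3(BJ)/def2-SVP to M06-2X/6-31G(d)//B3LYP-D3(BJ)/def2-SVP raises the barrier, counted from the separated molecules, by 3.8 kcal/mol.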